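In `[H]/[N:5]=[CH:8]/C[N:4]=[C:9]=O` an imine and an isocyanate hang on the same methylene carbon. The imine carbon C8 carries one hydrogen and is double-bonded to N5, which bears a hydrogen of its own. The isocyanate nitrogen N4 is attached to the methylene carbon and is double-bonded to C9, whose other neighbour is the carbonyl oxygen. The product `O=[C:9]1[N:4]2C[CH:8]2[NH:5]1` is bicyclic, and two new bonds are needed to reach it. C8-N4 forms and closes a three-membered ring made of N4, C8 and the methylene carbon. N5-C9 forms and closes a four-membered ring made of C9, N4, C8 and N5. In the same step C8-N5 drops to a single bond, and N4-C9 drops to a single bond, while the carbonyl group stays as drawn. At the saddle point the reacting atoms form a ring of four atoms.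

The saddle point and the minima on both sides of it were optimised at B3LYP-D3(BJ)/def2-SVP, and each further level enters as a single point on those geometries. How high is the barrier of this ring closure, and how much does the number move when the level is changed? A convention comes before any energy: unless something else is named, an energy here is an electronic energy at B3LYP-D3(BJ)/def2-SVP in the gas phase, and a barrier is counted from the minimum at the reactant end of the path.

The shifts are taken from the geometry's own level outward. Removing the dispersion correction is the first comparison: at B3LYP-D3(BJ)/def2-SVP, in electronic energy, the D3(BJ) dispersion term moves the barrier, counted from the minimum at the reactant end of the path, by 0.0 kcal/mol, which counts as about the same. Next comes the second functional with its triple-zeta basis set: in electronic energy in the gas phase, the change from B3LYP-D3(BJ)/def2-SVP to M06-2X/def2-TZVP//B3LYP-D3(BJ)/def2-SVP moves the barrier, counted from the minimum at the reactant end of the path, by 0.3 kcal/mol, which counts as about the same. For the third, in electronic energy in the gas phase, the change from B3LYP-D3(BJ)/def2-SVP to ωB97M-V/def2-TZVP//B3LYP-D3(BJ)/def2-SVP lowers the barrier, counted from the minimum at the reactant end of the path, by 2.4 kcal/mol.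

The barriers themselves stand in the same order of levels: with the saddle point and the minima on both sides kept as optimised at B3LYP-D3(BJ)/def2-SVP, the barrier in electronic energy above the minimum at the reactant end of the path in the gas phase comes to 52.7 kcal/mol at B3LYP-D3(BJ)/def2-SVP, 52.7 kcal/mol at B3LYP/def2-SVP, 52.4 kcal/mol at M06-2X/def2-TZVP and 50.3 kcal/mol at ωB97M-V/def2-TZVP.

What does the closure cost between the two minima? The calculation gives a reaction energy in electronic energy between the minima at the two ends of the path at B3LYP-D3(BJ)/def2-SVP in the gas phase that comes to 33.9 kcal/mol. Beside it stands a reaction energy in electronic energy between the minima at the two ends of the path at B3LYP/def2-SVP//B3LYP-D3(BJ)/def2-SVP in the gas phase that comes to 33.7 kcal/mol. The next level yields a reaction energy in electronic energy between the minima at the two ends of the path at M06-2X/def2-TZVP//B3LYP-D3(BJ)/def2-SVP in the gas phase that comes to 28.1 kcal/mol. The remaining level yields a reaction energy in electronic energy between the minima at the two ends of the path at ωB97M-V/def2-TZVP//B3LYP-D3(BJ)/def2-SVP in the gas phase that comes to 28.2 kcal/mol.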